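`c1(ccc2c(nccn2)c1)C(N(c1c(cc2oc3c(c2[c:7]1)cccc3)OC)C[CH:2]=[CH2:6])=O`

How high is the barrier that separates the aryl radical carbon C7 from the allyl carbon C2? The step as drawn is `c1(ccc2c(nccn2)c1)C(N(c1c(cc2oc3c(c2[c:7]1)cccc3)OC)C[CH:2]=[CH2:6])=O>>C1N(C(=O)c2cc3nccnc3cc2)c2c(OC)cc3oc4c(c3[c:7]2[C@H:2]1[CH2:6])cccc4`. What happens here is an attack of an aryl radical on an allyl group that makes a five-membered ring.

What has to change in the drawn structures? C2-C7 forms, between the radical carbon and the inner carbon of the allyl double bond. C6-C2 becomes single, and in the product C6 is a methylene carbon outside the new ring. Which groups stand near these atoms? C7 belongs to a benzene ring of a dibenzofuran framework, and its ring neighbour carries a nitrogen. That nitrogen holds the allyl group through a methylene carbon and also bears a carbonyl group joined to a bicyclic ring with two nitrogens. The next ring carbon along carries a methoxy group.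

What does the double bond look like before anything happens to it? The calculation finds a C6-C2 length of 1.32 Å at the reactant end. How far apart are the two reacting carbons at the transition state, and what has become of the double bond there? The computed structure shows C2-C7 at 2.33 Å at the saddle, with C6-C2 of length 1.35 Å at the saddle. And once the ring has closed? The computed geometry has C2-C7 at 1.52 Å at the product end, with C6-C2 of length 1.49 Å at the path's end.

Now the energy. Here, energies are gas-phase electronic energy, measured from the reactant-side minimum. The neural network potential OrbMol v2 provided energies and coordinates. This step carries a 4.6 kcal/mol barrier. Where does it come out? The computation yields a reaction energy of -32.8 kcal/mol from start to end of the path. One initial conformer lies behind the barrier. The potential was built to copy ωB97M-V in def2-TZVPD.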